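Start with the drawing: `N[CH2:4][CH:5](O)[C:3](N)(O)[OH:6]>>N[CH2:4][C:3](N)(O)[CH:5](O)[OH:6]`. C3 carries an amino group and two hydroxyl groups, and one of those hydroxyl groups is O6. Its neighbour C5 carries one hydroxyl group and a hydrogen. C4 is a methylene end with an amino group on it, and in the reactant it hangs on C5. On the product side, C5 bears two hydroxyl groups, while C3 keeps its amino group and its other hydroxyl group and holds the methylene end. Reading off the changes: C5-C4 breaks and C3-O6 breaks; C3-C4 forms and C5-O6 forms. C4 and O6 trade places across the two neighbouring carbons, and the reacting atoms make a ring of four atoms at the transition state.

From the structures one would expect the amino group and the second hydroxyl group on C3 to make the loss of O6 the electronically easy part. The forecaster reasoned that the hydroxyl group would leave with its electron pair toward C5, and that C4 would migrate toward an electron-poor C3. The forecaster argued that this polar character would ease the climb, and that the cyclic arrangement and the carbon-carbon bond to be broken would still cost energy. It reasoned that C3-O6 should lengthen early and be the more advanced bond. The forecaster expected the forming C3-C4 to stay long at that point since the alkyl shift should lag the departure of the hydroxyl group.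

Now the saddle point. The optimised structure has lengths of 2.47 Å for C3-C4 and 1.92 Å for C5-O6 and 2.23 Å for C5-C4 and 2.24 Å for C3-O6 at the transition state. The forecast of 2.15 Å for C3-C4 came out 0.32 Å too short. The forecast of 2.05 Å for C3-O6 came out 0.19 Å too short.

Next, how far each bond has come. On this question, the charges are IAO charges and the bond orders are of Wiberg's kind, in the IAO basis. On the breaking side, C3-O6 stands at 90% of its change in bond order at the transition state, and C5-C4 stands at 65% of its change in bond order. On the forming side, C5-O6 stands at 36% of its change in bond order, while C3-C4 stands at 16% of its change in bond order. The blind forecast that C3-O6 would be further along than C3-C4 at the transition state holds: at the transition state, C3-C4 is less advanced than C3-O6. In bond orders, the bond order of C3-C4 at the transition state, 0.15, is smaller than that of C5-O6, 0.38, and the bond order of C5-C4 at the transition state, 0.35, is larger than that of C3-O6, 0.13. As for the sequence, along the path C3-O6 changes before C3-C4, and along the path C5-O6 lags behind C3-O6. The four forming and breaking bonds have made 51% of their change in bond order on average at the transition state, and this is a central transition state. The path runs in one stage, with a synchronicity of 0.67 at the transition state.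

Then the height of the climb. Unless something else is named, an energy here is an electronic energy at B3LYP-D3(BJ)/def2-SVP in the gas phase, and a barrier is counted from the minimum at the reactant end of the path. The saddle point comes with a barrier in electronic energy above the minimum at the reactant end of the path at B3LYP-D3(BJ)/def2-SVP in the gas phase that comes to 92.0 kcal/mol. The blind forecast of 42.0 kcal/mol for the barrier in electronic energy above the minimum at the reactant end of the path at B3LYP-D3(BJ)/def2-SVP in the gas phase came out 50.0 kcal/mol too low. For the far end of the step, the calculation gives a reaction energy in electronic energy between the minima at the two ends of the path at B3LYP-D3(BJ)/def2-SVP in the gas phase that comes to 0.2 kcal/mol. On the same geometries the more reliable ωB97M-V/def2-TZVP gives this step a barrier of 99.6 kcal/mol.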